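Two bonds form in `C/[C:8](O)=[C:6](/N)C[CH:3]=[O:9]>>C[C@:8]1(O)[O:9][C@@H:3]2C[C:6]21N`: C6-C3 and C8-O9. As drawn, the reactant is an open chain in which a carbon-carbon double bond carries a methyl and a hydroxyl group at one end and an amino group at the other, and a methylene group links it to an aldehyde. The product is bicyclic, a three-membered carbon ring sharing an edge with a four-membered ring that holds one oxygen.

Reactant end of the path, transition state, product end: in that order, the labelled atoms' IAO charges, at B3LYP-D3(BJ)/def2-SVP, in e: C6 0.05, -0.03, 0.09; C8 0.13, 0.43, 0.41; O9 -0.38, -0.66, -0.44; C3 0.27, 0.21, 0.04. O9 is the aldehyde oxygen of the chain and the ring oxygen of the product; O9 is more negative at the transition state than at either end of the path: by 0.28 e than at the reactant end, by 0.22 e than at the product end. C8 is the alkene carbon that bears the methyl and the hydroxyl group, and among the labelled atoms C8 has become more positive by 0.30 e on the way to the transition state, more than any other.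

Bond by bond, the Wiberg order (IAO basis, at B3LYP-D3(BJ)/def2-SVP) at the reactant end of the path, the transition state, the product end: C6-C3 0.03, 0.61, 0.89; C8-O9 0.01, 0.23, 0.90; C8-C6 1.66, 1.07, 0.93; C3-O9 1.91, 1.24, 0.95. C6-C3 joins the amino-bearing alkene carbon to the aldehyde carbon and closes the three-membered ring, while C8-O9 closes the oxygen-containing ring; at the transition state C6-C3, which forms, has gone through 67% of its change in bond order, the most among the bonds that form or break, and C8-O9, which forms, through 24%, the least. Over the bonds that form or break (C6-C3 and C8-O9), and not over those that only change their order, the synchronicity at the transition state comes to 0.52; at 1 all of them would have gone through the same share of their change in bond order. Added up over the changing bonds that end at one atom, the Wiberg orders at the reactant end of the path, at the transition state and at the product end come to: O9 (C8-O9 and C3-O9): 1.92, 1.47, 1.85, lowest at the transition state; C8 (C8-O9 and C8-C6): 1.67, 1.30, 1.83, lowest at the transition state. Of every 100 labelled atoms, in the steps computed for this set as this one was, that have two or more changing bonds and are more negative at the transition state than at either end of the path, the sum of these bonds' orders is lowest at the transition state, by 0.10 or more against both ends, in 95, neither lowest nor highest by that much in 5, and highest in 0; O9 is one of the 95 with the lowest sum at the transition state. With the four reacting atoms C6, C3, O9 and C8 set in a ring at the transition state, the calculation gives a barrier in electronic energy above the minimum at the reactant end of the path at ωB97M-V/def2-TZVP//B3LYP-D3(BJ)/def2-SVP in the gas phase that comes to 64.1 kcal/mol.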